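Problem. Take the rearrangement `C=[C:6]=[C:7](C)[C:9](N)(N)[C:2]#N>>C=[C:6]([C:2]#N)[C:7](C)=[C:9](N)N`, in which the cyano group changes its place on the carbon chain. How high is the barrier, and which of the two bonds to the cyano carbon, C9-C2 or C6-C2, is further along at the transition state? The convention for the answer: what follows is electronic energy at B3LYP-D3/TZVP in the gas phase wherever nothing else is named, with each barrier counted from the reactant as the data set optimised it on its own. The saddle point and the energies, at B3LYP-D3/TZVP, come from the RGD1 data set, which assigned the saddle point to this reaction with a trained classifier and reports no path followed from it at a DFT level; ours, on the data set's geometries, are the bond orders and charges, at B3LYP-D3(BJ)/def2-SVP. The data set lists this step in the opposite direction: the side told here as the reactant is the one that it lists as the product, and the barrier told here is counted from the data set's own energies of the saddle point and of that side.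

Solution. I read the structures before anything else. In the reactant, C9 carries two amino groups, the cyano carbon C2 and C7. C7 carries a methyl group and is doubly bonded to C6, the middle carbon of an allene whose other end is a methylene. In the product, C2 sits on C6, and C9 keeps only its two amino groups and C7. So C9-C2 breaks and C6-C2 forms. In the drawings C7-C6 drops to a single bond, and C9-C7 rises to a double bond. The atoms C9, C7, C6 and C2 make a ring of four at the saddle point, with the cyano group spanning the two ends of the three-carbon unit.

What would one guess from the drawings alone? The forecaster reasoned that the two amino groups on C9 would spread out the positive charge that builds there as the cyano group leaves. It thought that this would make the cyano group easy to release. The forecaster also judged the product to be the more stable side, since a conjugated diene would replace the allene. It argued that this drive and the charge support should keep the barrier down for a shift of this kind. For the geometry it pictured two long partial bonds, and it expected the breaking one to be a little shorter than the forming one.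

Now the energies. For the climb the calculation gives a 44.7 kcal/mol barrier in electronic energy at B3LYP-D3/TZVP in the gas phase (above the reactant as the data set optimised it on its own). On the height: the blind forecast of 24.0 kcal/mol for the barrier in electronic energy at B3LYP-D3/TZVP in the gas phase (above the reactant as the data set optimised it on its own) was 20.7 kcal/mol too low. Between the two sides the calculation gives a reaction energy of -28.4 kcal/mol in electronic energy at B3LYP-D3/TZVP in the gas phase (between the molecules of the two sides, each as the data set optimised it on its own). The way back has a 73.0 kcal/mol reverse barrier in electronic energy at B3LYP-D3/TZVP in the gas phase (above the product as the data set optimised it on its own).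

Next question: what do the two partial bonds look like at the saddle point? In the computed geometry, C6-C2 at the transition state, 2.09 Å, is shorter than C9-C2, 2.51 Å. On the breaking bond: the blind forecast of 2.20 Å for C9-C2 at the transition state was 0.31 Å too short. On the forming bond: the forecast of 2.30 Å for C6-C2 was 0.21 Å too long.

Lengths of two different kinds of change are awkward to set against each other, so I turn to bond orders. A note on terms: by bond order is meant the Wiberg bond order in the IAO basis, by charge the IAO charge, at B3LYP-D3(BJ)/def2-SVP on the data set's geometries. The calculation gives a bond order of 0.11 for C9-C2 at the transition state and a bond order of 0.39 for C6-C2. As shares of the whole change: C9-C2 has made 89% of its change in bond order, and C6-C2 has made 36% of its change in bond order. On the two bonds side by side: at the transition state, C6-C2 is less advanced than C9-C2. The chain bonds of the ring show a bond order of 1.69 for C7-C6 at the transition state and a bond order of 1.02 for C9-C7.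

Last, how is the charge spread over the ring atoms? The calculation puts 0.37 e on C9, -0.25 e on C2 and 0.10 e on C6.

Answer: a barrier of 44.7 kcal/mol in electronic energy at B3LYP-D3/TZVP in the gas phase (above the reactant as the data set optimised it on its own); C9-C2 further along than C6-C2 at the transition state.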